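`CC(C)(C)/[CH:5]=[CH:8]\[CH2:4][N:2]=[N+:1]=[N-:7]`

What stays the same in both reactions: a three-carbon chain C4, C8, C5, with an azide group bound to C4 through N2, then N1, then the end nitrogen N7. I write both starting molecules down: `CC(C)(C)/[CH:5]=[CH:8]\[CH2:4][N:2]=[N+:1]=[N-:7]` and `CCO/[CH:5]=[CH:8]\[CH2:4][N:2]=[N+:1]=[N-:7]`. Here is the step for the tert-butyl member: `CC(C)(C)/[CH:5]=[CH:8]\[CH2:4][N:2]=[N+:1]=[N-:7]>>CC(C)(C)[C@H:5]([CH:8]=[CH2:4])[N:7]=[N+:1]=[N-:2]`. And here it is for the ethoxy member: `CCO/[CH:5]=[CH:8]\[CH2:4][N:2]=[N+:1]=[N-:7]>>CCO[C@@H:5]([CH:8]=[CH2:4])[N:7]=[N+:1]=[N-:2]`. I read the bonds off the drawing. N7-C5 is a new bond. N2-C4 breaks. C4-C8 rises to a double bond. C8-C5 drops to a single bond.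

One thing differs: the group on C5. It is tert-butyl in one member and ethoxy in the other. C5 gains a bond in this step. The change therefore sits right on a reacting atom.

I have three questions. How high is each barrier? How far has N7-C5 come at each transition state? How far has N2-C4 gone?

Energies come in now. Energies are given in electronic energy at ωB97M-V/def2-TZVP//B3LYP-D3(BJ)/def2-SVP in the gas phase, unless something else is named, and a barrier is counted from the reactant at its lowest located minimum. In the calculation, from the tert-butyl member to the ethoxy member the barrier in electronic energy above the reactant at its lowest located minimum at ωB97M-V/def2-TZVP//B3LYP-D3(BJ)/def2-SVP in the gas phase goes down by 1.6 kcal/mol, from 26.4 kcal/mol to 24.8 kcal/mol.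

Now the transition states. I start with the bond on the changed carbon, N7-C5. The optimised structures say that N7-C5 at the transition state of the ethoxy member, 2.27 Å, is longer than that bond at the transition state of the tert-butyl member, 2.15 Å. A distance alone leaves me wanting the bond orders. By bond order is meant the Wiberg bond order in the IAO basis, at B3LYP-D3(BJ)/def2-SVP. For the new bond, the share of its change in bond order that N7-C5 has made at the transition state of the ethoxy member, 27%, is smaller than that at the transition state of the tert-butyl member, 34%.

I move to the other end of the chain, the breaking bond N2-C4. Computed, N2-C4 at the transition state of the tert-butyl member, 2.10 Å, is shorter than that bond at the transition state of the ethoxy member, 2.25 Å. For its bond order, the share of its change in bond order that N2-C4 has made at the transition state of the tert-butyl member, 61%, is smaller than that at the transition state of the ethoxy member, 70%.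

Now I stay inside each member and set its two bonds side by side. Which has come further? At the transition state of the tert-butyl member, N7-C5 is less advanced than N2-C4. At the transition state of the ethoxy member, N2-C4 is further along than N7-C5. And the two distances? N2-C4 at the transition state of the tert-butyl member, 2.10 Å, is shorter than N7-C5, 2.15 Å. N7-C5 at the transition state of the ethoxy member, 2.27 Å, and N2-C4, 2.25 Å, are about the same. Where on the path does each saddle point stand? The transition state is central in both members.

Where does the step end? As computed, the reaction energy in electronic energy between the separate, relaxed molecules of the two sides at ωB97M-V/def2-TZVP//B3LYP-D3(BJ)/def2-SVP in the gas phase for the tert-butyl member, -4.3 kcal/mol, is lower than that for the ethoxy member, 0.4 kcal/mol.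

Then a second pair of barriers. The calculation also says that the barrier in electronic energy above the reactant at its lowest located minimum at B3LYP-D3(BJ)/def2-SVP in the gas phase for the ethoxy member, 21.7 kcal/mol, is lower than that for the tert-butyl member, 24.3 kcal/mol.

I have one question left. Does the barrier go along with the N2-C4 distance at the transition state?

In this pair the lower barrier in electronic energy above the reactant at its lowest located minimum at ωB97M-V/def2-TZVP//B3LYP-D3(BJ)/def2-SVP in the gas phase goes with the longer N2-C4 distance at the transition state.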